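`[CH2:2]=[N+:5]=[N-:6].CS(=O)(=O)[C:9](C)=[CH2:8]`

Which groups sit on the reacting atoms? On the alkene, C9 carries a methyl group and a methylsulfonyl group, joined through sulfur, so it bears no hydrogen. C8, at the other end of the double bond, is a plain methylene end with two hydrogens. In the other molecule, C2 is also a methylene end, double-bonded to N5. N5 bears a formal positive charge, and N6, at the end of the chain, bears a formal negative charge. The reaction, with its atoms labelled, is drawn as `[CH2:2]=[N+:5]=[N-:6].CS(=O)(=O)[C:9](C)=[CH2:8]>>CS(=O)(=O)[C@:9]1(C)[N:6]=[N:5][CH2:2][CH2:8]1`.

Which atoms end up joined? The product answers this directly. C2 is bonded to C8, and N6 is bonded to C9. The three-atom chain C2, N5, N6 therefore attaches by both of its ends to the two ends of the double bond. Its carbon end meets the methylene end of the alkene, and its nitrogen end meets the carbon that holds the two groups. Two bonds form, C2-C8 and N6-C9, and no bond breaks. No hydrogen moves either.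

What does the product look like? It has a five-membered ring, which runs N5, N6, C9, C8, C2 and back to N5. N5-N6 is drawn as a double bond on both sides of the reaction, and the formal charges of the chain are gone. C2 and C8 are now neighbouring methylene groups in the ring. C9 holds N6, C8, the methyl group and the methylsulfonyl group, four different groups, and the product is drawn as one of its two mirror forms.

What holds the atoms at the saddle point? C2, N5, N6, C9 and C8 stand there in a ring of five atoms, with C2-C8 and N6-C9 forming in the same step.

How high is the barrier of this step?

No structure was relaxed in a solvent: each number there rests on single points at the gas-phase geometries and is set against the gas phase; energies are electronic, at B3LYP-D3(BJ)/def2-SVP, the barrier counted from the complex of the two partners; 0.5 kcal/mol or less counts as about the same.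

The calculation gives the step a barrier of 15.3 kcal/mol in the gas phase.

Acetonitrile lowers the barrier by 2.3 kcal/mol in the conductor-like model and lowers it by 2.7 kcal/mol in SMD.

Toluene lowers the barrier by 1.2 kcal/mol in the conductor-like model and lowers it by 1.7 kcal/mol in SMD.

In the conductor-like model the barrier comes out 1.1 kcal/mol lower in acetonitrile than in toluene.

The charges are IAO charges.

The labelled atoms are C2 at the methylene end of the chain, N5 and N6 in the chain, and C8 and C9 of the alkene; C2-C8 and N6-C9 form at them, and C2-N5 and C8-C9 each drop to a single bond.

At the transition state the labelled atoms bear 0.22 e less charge, signs aside, than at the reactant end of the path.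

Take 100 steps computed alike whose labelled atoms bear over 0.10 e less charge, signs aside, at the transition state: acetonitrile in the conductor-like model lowers the barrier in 31 of them, leaves it about the same in 36 and raises it in 33; this step is among the 31 with the lower barrier; in SMD acetonitrile lowers this step's barrier.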